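What can be read off the drawings before any number is asked for? The first partner is `C[C:8](=[O:4])[CH:2]=[C:6]=[O:9]`. A methyl group sits on C8, which carries the carbonyl oxygen O4. C2 bears one hydrogen and links C8 to C6, and C6 is doubly bonded both to C2 and to the terminal oxygen O9. The second partner is `CS[C:3]#[CH:10]`. Its triple bond runs between C3 and C10, a methylthio group sits on C3, and C10 carries only a hydrogen. The product is `CS[c:3]1[o:4][c:8](C)[cH:2][c:6](=[O:9])[cH:10]1`, a six-membered ring holding one oxygen. Two bonds form: O4-C3 closes between the carbonyl oxygen and the sulfur-bearing carbon, and C6-C10 is the new bond between two carbons. As drawn, C3-C10 is a triple bond on the reactant side and part of the ring on the product side.

What would someone say who had only these drawings? The forecaster reasoned that C6 should be the most electrophilic site of the first partner. It reasoned that the methylthio group would push electron density onto C10 and could steady positive charge growing at C3. The forecaster therefore expected C10 to attack C6 first, with O4 expected to swing in only once the carbon-carbon bond was largely made. The forecaster pictured a path in two stages over one saddle point, and it expected no separate minimum between them. It expected an early transition state, since the forecaster thought C6 very reactive toward this alkyne and thought the ring formation should release considerable energy. For the height, the forecaster argued that an alkyne should be a stiff and rather reluctant nucleophile, so the barrier was expected to be neither negligible nor prohibitive.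

To test any of this, two conventions have to be fixed. For the energies: unless something else is named, an energy here is an electronic energy at B3LYP-D3(BJ)/def2-SVP in the gas phase, and a barrier is counted from the complex of the two partners. For the bonds: the bond orders are of Wiberg's kind, in the IAO basis.

Where do the four reacting atoms stand at the top of the climb? In the calculation, at 17% of the stretch of the path in which the bonds change the electronic energy at B3LYP-D3(BJ)/def2-SVP in the gas phase is 11.9 kcal/mol above the complex of the two partners, with O4-C3 at 2.79 Å (bond order 0.01), C6-C10 at 2.01 Å (0.36). On the location of the saddle point: the blind forecast that the transition state would be early holds: judged by how far the bond changes have come, the transition state is early.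

Where does the oxygen end stand at another point of the path? The computed path shows that at 50% of the stretch of the path in which the bonds change the electronic energy at B3LYP-D3(BJ)/def2-SVP in the gas phase is 7.4 kcal/mol above the complex of the two partners, with O4-C3 at 2.47 Å (bond order 0.12), C6-C10 at 1.59 Å (0.81). Regarding the sequence of the two new bonds, the blind forecast that C6-C10 would change before O4-C3 along the path holds: along the path O4-C3 lags behind C6-C10. The forecast that the path would run in two stages holds: the path runs in two stages through a single transition state, with no minimum between them.

How high is the climb, and does the answer depend on the method? The geometry's own level yields a barrier in electronic energy above the complex of the two partners at B3LYP-D3(BJ)/def2-SVP in the gas phase that comes to 11.9 kcal/mol. On the same geometries, the second method returns a barrier in electronic energy above the complex of the two partners at ωB97M-V/def2-TZVP//B3LYP-D3(BJ)/def2-SVP in the gas phase that comes to 17.9 kcal/mol. As to the height, the blind forecast of 16.0 kcal/mol for the barrier in electronic energy above the complex of the two partners at B3LYP-D3(BJ)/def2-SVP in the gas phase was 4.1 kcal/mol too high.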